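`Fc1cc(F)cc([C:1]2=[CH:8][C@@H:6]3O[C@H:7]2[CH:4]=[CH:5]3)c1>>Fc1cc(F)cc(-[c:1]2[cH:8][cH:6]o[cH:7]2)c1.[CH:5]#[CH:4]`

`FC(F)(F)O[C:1]1=[CH:8][C@@H:6]2O[C@H:7]1[CH:4]=[CH:5]2>>FC(F)(F)O[c:1]1[cH:8][cH:6]o[cH:7]1.[CH:5]#[CH:4]`

The pair shown is made of two reactions of a single class: from left to right as drawn, a retro-Diels-Alder loss of an alkyne from a 7-oxanorbornadiene to a furan each time.

The single change between the two reactions is the group on C1: the 3,5-difluorophenyl member carries a 3,5-difluorophenyl ring there, bonded through one of its ring carbons, and the trifluoromethoxy member carries a trifluoromethoxy group, bonded through its oxygen. On the left-hand side of each member stands one bicyclic molecule: a six-membered carbon ring of C1, C8, C6, C5, C4 and C7, with double bonds C8-C1 and C4-C5 and an oxygen bridging C6 and C7. On the right-hand side of each stand two molecules: a furan, whose five-membered ring holds C1, C8, C6, the bridging oxygen and C7, and the alkyne made of C4 and C5.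

Two bonds are gone on the right-hand side, C6-C5 and C7-C4, and no bond joins a pair of atoms that were unbonded on the left-hand side. C6-C8 and C1-C7 each rise to a double bond, C8-C1 drops to a single bond, and C4-C5 rises to a triple bond. The changed group thus stands on an atom of C8-C1 and C1-C7. On the left-hand side, C1 is next to C7, an end of C7-C4, and two bonds from C6, an end of C6-C5, through C8. On the right-hand side, C1 stands in the furan ring between C7 and C8.

Neither kind of energy has structures of its own: structures and harmonic frequencies are those of B3LYP-D3(BJ)/def2-SVP; what is compared throughout is the reaction energy at B3LYP-D3(BJ)/def2-SVP in the gas phase; right-hand side less left-hand side, taken between the separate, relaxed molecules of the two sides: that is either member's reaction energy; which member has the lower, that is the more negative, reaction energy is said only for differences above 1.0 kcal/mol; the conditions behind a free energy are an ideal gas at 1 atm for each molecule, and 298.15 K; both reactions split one molecule into two; the entropy gained with the new free motion enters only the free energy, with a minus sign. In electronic energy the reaction energy of the 3,5-difluorophenyl member is 15.1 kcal/mol and that of the trifluoromethoxy member 16.3 kcal/mol, so that the 3,5-difluorophenyl member lies 1.2 kcal/mol lower. The reaction energies in free energy are 0.0 kcal/mol (the 3,5-difluorophenyl member) and 0.8 kcal/mol (the trifluoromethoxy member); with a difference of 0.8 kcal/mol no lower member is named. Subtracting the 3,5-difluorophenyl member's reaction energy from the trifluoromethoxy member's gives the energy of a formal exchange: the trifluoromethoxy member's reaction forwards, the 3,5-difluorophenyl member's backwards. From electronic energy to free energy, -15.1 kcal/mol is the shift of the 3,5-difluorophenyl member's reaction energy and -15.5 kcal/mol that of the trifluoromethoxy member's: the difference goes from +1.2 kcal/mol to +0.8 kcal/mol, a change of 0.4 kcal/mol. Within the class (202 counted pairs from 157 reactions), the median shift of a reaction energy is 15.3 kcal/mol in size, the median change of a difference 0.3 kcal/mol; eight in ten differences change by 1.3 kcal/mol or less; of 108 pairs with a lower member in electronic energy, that member is still the lower in free energy in 94, the other one in none, and the call is too close in 14; this pair is part of that count. On a further pair from this class, the difference in free energy can be put equal to the one in electronic energy, a rule that is off by 1.3 kcal/mol or less eight times out of ten; in 94 of the 108 ranked pairs the lower member stays the same; the 0.3 kcal/mol of a difference compares with 15.3 kcal/mol for a reaction energy on its own: at least double; what is measured is the change of the kind of energy, not the error of the harmonic treatment. Held against that rule, this pair's difference changes by 0.4 kcal/mol, within the rule's 1.3 kcal/mol; the 3,5-difluorophenyl member lies lower in electronic energy, while in free energy no lower member can be named.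

How often such an estimate holds was counted on some computed cases of the class; for further cases it may hold less often.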